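Which groups sit on the reacting atoms? In `CCC(=O)/[CH:3]=[CH:1]/[CH2:2][B:7]1OCCO1` boron B7 stands on the methylene carbon C2, C1 and C3 share the double bond, and the propanoyl group is joined to C3 through its carbonyl carbon. In `Brc1ccc(/[CH:3]=[CH:1]/[CH2:2][B:7]2OCCO2)cc1` the same chain carries a 4-bromophenyl group on C3, joined through a ring carbon. The boron stands in a ring with two oxygen atoms in both molecules.

What happens to these atoms? The step is the same in both members, and for the propanoyl member it runs `CCC(=O)/[CH:3]=[CH:1]/[CH2:2][B:7]1OCCO1>>CCC(=O)[C@@H:3]([CH:1]=[CH2:2])[B:7]1OCCO1`. B7-C3 forms and B7-C2 breaks, while C2-C1 rises to a double bond and C1-C3 drops to a single bond. The group that varies therefore stands on an atom that gains a bond.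

What should that group do to the barrier? The forecaster pictured boron as an electrophile crossing the allyl unit, with negative charge gathering at C3. It reasoned that the group on C3 would tune the barrier by accepting or repelling that charge. The forecaster judged the 4-bromophenyl group a mild acceptor and the propanoyl group a much stronger one. It expected the carbonyl to take up the charge directly, and it expected the oxygen to lean toward boron as well. It thought the conjugation lost at C3 would cost less than these gains. The forecaster concluded that the propanoyl member would have the lower barrier and would stand clearly below the other.

What follows is electronic energy at ωB97M-V/def2-TZVP on geometries from B3LYP-D3(BJ)/def2-SVP in the gas phase wherever nothing else is named, with each barrier counted from the reactant at its lowest located minimum. On the order of the two barriers, the blind forecast that the propanoyl member would have the lower barrier holds: the barrier in electronic energy above the reactant at its lowest located minimum at ωB97M-V/def2-TZVP//B3LYP-D3(BJ)/def2-SVP in the gas phase for the propanoyl member, 38.2 kcal/mol, is lower than that for the 4-bromophenyl member, 40.5 kcal/mol. The barrier in electronic energy above the reactant at its lowest located minimum at ωB97M-V/def2-TZVP//B3LYP-D3(BJ)/def2-SVP in the gas phase of the propanoyl member lies 2.3 kcal/mol below that of the 4-bromophenyl member. The blind forecast of 5.0 kcal/mol for the gap by which the propanoyl member would lie below the other, both barriers taken in electronic energy above the reactant at its lowest located minimum at ωB97M-V/def2-TZVP//B3LYP-D3(BJ)/def2-SVP in the gas phase, came out 2.7 kcal/mol too large.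

How far have the two bonds at boron come in each member? B7-C3 ends on the carbon that carries the varied group, and B7-C2 is the bond that boron gives up. The charges are IAO charges and the bond orders are of Wiberg's kind, in the IAO basis, at B3LYP-D3(BJ)/def2-SVP. For these two bonds and for the atoms B7 and C2, the two members are about the same in the mean share of their change in bond order that the two forming and breaking bonds have made, the charge on B7, the charge on C2 and the synchronicity, all at the transition state. On the place along the path, the transition state is central in both members.

What about C3 itself, the atom bearing the varied group? At that atom, the charge on C3 at the transition state of the 4-bromophenyl member, -0.22 e, is more positive than that at the transition state of the propanoyl member, -0.28 e.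

Where does the step end? Each product carries boron on C3 and a double bond between C1 and C2. The reaction energy in electronic energy between the separate, relaxed molecules of the two sides at ωB97M-V/def2-TZVP//B3LYP-D3(BJ)/def2-SVP in the gas phase for the 4-bromophenyl member, 4.5 kcal/mol, and that for the propanoyl member, 3.7 kcal/mol, are about the same.

What do the two barriers come to at the level of the geometries? The barrier in electronic energy above the reactant at its lowest located minimum at B3LYP-D3(BJ)/def2-SVP in the gas phase for the 4-bromophenyl member, 42.0 kcal/mol, is higher than that for the propanoyl member, 39.1 kcal/mol.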